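`CC(=O)[N-:5][N+:8](C)=[CH2:7].COC(OC)[C:6]#[CH:2]`

Let us start with what is on the board. N5 carries an acetyl group and a formal negative charge, and its neighbour N8 carries a methyl group and a formal positive charge. N8 is joined by a double bond to C7, a methylene end. On the other partner, the triple bond runs from C2, which bears one hydrogen, to C6, which bears a carbon with two methoxy groups. We write the step out in full: `CC(=O)[N-:5][N+:8](C)=[CH2:7].COC(OC)[C:6]#[CH:2]>>COC(OC)[C:6]1=[CH:2][CH2:7][N:8](C)[N:5]1C(C)=O`.

The step drawn here, read from left to right, is a 1,3-dipolar cycloaddition of an azomethine imine to an alkyne.

We read the changes off the drawing. C7-C2 forms and N5-C6 forms. C7-N8 drops to a single bond, and C2-C6 is drawn as a double bond in the product. The product has a ring of five atoms.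

What should such a pair do? The forecaster reasoned that the acetyl group would stabilise the dipole. It reasoned that the substituent on C6 would mildly activate the alkyne. The forecaster expected this step to be easy. The forecaster reasoned that two pi systems would give way to two new sigma bonds, and it expected a strongly downhill step.

Now we want a number for the climb. The setting, unless another is named: electronic energy, ωB97M-V/def2-TZVP//B3LYP-D3(BJ)/def2-SVP, the gas phase, with a barrier measured from the separated molecules. The calculation arrives at a barrier that comes to 11.3 kcal/mol above the separated molecules, in electronic energy at ωB97M-V/def2-TZVP//B3LYP-D3(BJ)/def2-SVP in the gas phase. The blind forecast of 13.0 kcal/mol for the barrier in electronic energy above the separated molecules at ωB97M-V/def2-TZVP//B3LYP-D3(BJ)/def2-SVP in the gas phase lies 1.7 kcal/mol over the calculated value and counts as a hit.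

We stay with this saddle point and vary the method behind its energy. Keeping the structures of the saddle point and of the minima on both sides as B3LYP-D3(BJ)/def2-SVP gave them, the barrier in electronic energy above the separated molecules in the gas phase is 5.5 kcal/mol at B3LYP-D3(BJ)/def2-SVP, 14.7 kcal/mol at B3LYP/6-31G(d), 5.0 kcal/mol at B3LYP-D3(BJ)/6-31G(d) and 11.3 kcal/mol at ωB97M-V/def2-TZVP. We can put two of these beside the value from the geometry's own method. Set against B3LYP-D3(BJ)/def2-SVP, B3LYP/6-31G(d)//B3LYP-D3(BJ)/def2-SVP raises the barrier, counted from the separated molecules, by 9.2 kcal/mol; both barriers are in electronic energy in the gas phase. Next on the board, set against B3LYP-D3(BJ)/def2-SVP, B3LYP-D3(BJ)/6-31G(d)//B3LYP-D3(BJ)/def2-SVP moves the barrier, counted from the separated molecules, by 0.5 kcal/mol: the two values count as about the same; both barriers are in electronic energy in the gas phase.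

That leaves the question of where the step leads. The path ends at a reaction energy that comes to -56.7 kcal/mol between the minima at the two ends of the path, in electronic energy at ωB97M-V/def2-TZVP//B3LYP-D3(BJ)/def2-SVP in the gas phase. Beside it stands a reaction energy that comes to -55.5 kcal/mol between the minima at the two ends of the path, in electronic energy at B3LYP-D3(BJ)/def2-SVP in the gas phase. We also write down a reaction energy that comes to -65.5 kcal/mol between the separate, relaxed molecules of the two sides, in electronic energy at ωB97M-V/def2-TZVP//B3LYP-D3(BJ)/def2-SVP in the gas phase. The blind forecast of -45.0 kcal/mol for the reaction energy in electronic energy between the separate, relaxed molecules of the two sides at ωB97M-V/def2-TZVP//B3LYP-D3(BJ)/def2-SVP in the gas phase lies 20.5 kcal/mol over the calculated value.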